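The bonds to be made and broken carry their atom labels in the reaction `C[C:1](=[O:5])[C:6](C)(O)[O:9]O>>C[C:1]1([O:9]O)[O:5][C:6]1(C)O`. What changes in this step is this: two carbon-oxygen bonds form, a carbon-oxygen bond breaks and a carbon-oxygen double bond becomes a single bond; the class of this step holds steps that start from one molecule, taken from two public data sets and computed anew, that share one pattern of such changes with it. Membership goes by the changing bonds and by which of them share an atom, not by what else the molecule bears; the largest member has 10 non-hydrogen atoms. The reactant is an open-chain molecule in which C1 and C6 are directly bonded. C1 is a ketone carbon, bearing a methyl group and a double bond to O5. C6 bears a methyl group, a hydroxyl group and a hydroperoxy group attached through O9, whose second oxygen carries the hydrogen. That places two oxygen atoms on C6 and one on C1. The hydroperoxy group moves between the two carbons: C6-O9 breaks and C1-O9 forms. The ketone oxygen O5 becomes a bridge: C6-O5 forms and C1-O5 drops to a single bond. At the saddle point the reacting atoms C1, O5, C6 and O9 form a ring of four atoms. New in the product is a three-membered ring of C1, O5 and C6, an epoxide. C1 now bears the methyl group and the hydroperoxy group, C6 the methyl group and the hydroxyl group, and each ring carbon has two oxygen atoms attached. Geometries from B3LYP-D3(BJ)/def2-SVP; on them electronic energies in the gas phase, barriers from the minimum at the reactant end of the path. The barrier of this step: 49.4 kcal/mol at M06-2X/def2-TZVP; 46.9 kcal/mol at ωB97M-V/def2-TZVP; the move, -2.5 kcal/mol. For that change the class's median is -3.0 kcal/mol over 72 steps computed alike; eight of ten lie between -3.9 kcal/mol and -2.4 kcal/mol; this step lies inside that span. For a next step computed alike expect the barrier at ωB97M-V/def2-TZVP within 0.9 kcal/mol of its barrier at M06-2X/def2-TZVP plus the class's median: the sum lay that near in eight of ten or more of the steps counted. This step's own barriers, 49.4 kcal/mol at M06-2X/def2-TZVP and 46.9 kcal/mol at ωB97M-V/def2-TZVP, differ by 2.5 kcal/mol; adding the median gives 46.4 kcal/mol and leaves 0.5 kcal/mol: within the allowance. This step belongs to the 72 steps counted.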